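Exam question: given `CCC(=O)/[CH:6]=[S+:5]/[O-:7].CS[CH:4]=[CH2:8]>>CCC(=O)[C@H:6]1[S:5][O:7][C@H:4](SC)[CH2:8]1`, say where the transition state lies on the path, how high the barrier stands, and whether the two new bonds change together or one after the other.

C6-C8 forms and O7-C4 forms. C6-S5 drops to a single bond, and C8-C4 drops to a single bond. No bond breaks as drawn. The step drawn here, read from left to right, is a 1,3-dipolar cycloaddition of a sulfine (a thiocarbonyl oxide) to an alkene. This sulfine has two forms, and this step starts from the one with the larger group on carbon across from the oxygen; its barrier and reaction energy count from that form alone.

The sulfine is `CCC(=O)/[CH:6]=[S+:5]/[O-:7]`. Its C6 holds one hydrogen and the propanoyl group, and S5 stands between C6 and O7, with a formal plus charge on S5 and a formal minus charge on O7. The alkene is `[CH2:8]=[CH:4]SC`. Its C4 carries the methylthio group, and C8 is the methylene end. C8 is joined to C6 in the drawing of the product and C4 to O7, so a ring closes. That product is `CCC(=O)[C@@H:6]1[CH2:8][C@@H:4](SC)[O:7][S:5]1`, and its ring holds five atoms: C6, S5, O7, C4 and C8. The formal charges on S5 and O7 are gone there. C6 and C4 are the two ring carbons that bear groups, and C8 stands between them as the ring methylene. The calculation has an exo transition state, in which the propanoyl carbonyl group is s-trans to the C6-S5 double bond and the reacting atoms form a ring of five atoms.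

In what comes, unless something else is named, an energy here is an electronic energy at B3LYP-D3(BJ)/def2-SVP in the gas phase and a barrier is counted from the complex of the two partners. The bond orders are of Wiberg's kind, in the IAO basis.

Where does the transition state lie? The transition state is reached at 37% of the stretch of the path in which the bonds change. How far have the forming bonds come there? The two forming bonds have made 35% of their change in bond order at the transition state, on average: by that measure (under 40% early, over 60% late) it is early; where it lies on the way, in per cent of the stretch, is another measure. How high does the transition state stand? The step has to pass a barrier that comes to 11.9 kcal/mol above the complex of the two partners, in electronic energy at B3LYP-D3(BJ)/def2-SVP in the gas phase. Beside it stands a barrier that comes to 19.1 kcal/mol above the complex of the two partners, in electronic energy at ωB97M-V/def2-TZVP//B3LYP-D3(BJ)/def2-SVP in the gas phase.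

Do C6-C8 and O7-C4 change together or one after the other? Along the path O7-C4 lags behind C6-C8. In the calculation, along the path the bonds change in one stage. At which points are the two bonds half changed? C6-C8 is half changed at 38% of the stretch of the path in which the bonds change, and O7-C4 is half changed at 67% of that stretch.

The atoms to look at next are C6 and C8, then O7 and C4. At 49% of the stretch of the path in which the bonds change, the electronic energy at B3LYP-D3(BJ)/def2-SVP in the gas phase is 8.8 kcal/mol above the complex of the two partners, with C6-C8 at 1.79 Å (bond order 0.73), O7-C4 at 2.41 Å (0.32). The ring closes at O7 and C4, and that pair is the one to look at once more. At 97% of that stretch the energy is -24.0 kcal/mol, with C6-C8 at 1.54 Å (bond order 0.97), O7-C4 at 1.60 Å (0.85). The point at 97% of that stretch is not the path's end: its energy stands 12.1 kcal/mol above the minimum at the product end of the path. The step as a whole comes with a -36.1 kcal/mol reaction energy between the minima at the two ends of the path, in electronic energy at B3LYP-D3(BJ)/def2-SVP in the gas phase. Oxidised sulfur needs a larger basis than def2-SVP. With the geometries unchanged, a better level, ωB97M-V/def2-TZVP, gives this step a reaction energy of -32.3 kcal/mol.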